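Let us write the step on the board, `[CH:7]#[N+:1][NH-:4].CC(C)(C)O/[CH:5]=[CH:2]\C>>CC(C)(C)O[C@H:5]1[CH:7]=[N:1][NH:4][C@H:2]1C`, and name the bonds that have to be made: C7-C5 and N4-C2 are the two that form. No bond on the drawing breaks outright. C5-C2 drops to a single bond, and C7-N1 is drawn as a triple bond on the left and as a double bond on the right.

We look at what sits where. C7, N1 and N4 make a chain of three atoms, with a plus charge on N1, a minus charge on N4 and one hydrogen on each end. On the alkene, C5 carries the oxygen of the tert-butyl ether and C2 carries the methyl group. Each end of the chain finds its partner on the alkene, so a ring of five atoms closes. The step drawn here, read from left to right, is a 1,3-dipolar cycloaddition of a nitrile imine to an alkene.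

The saddle point and the minima on both sides are optimised at B3LYP-D3(BJ)/def2-SVP, and at the saddle point the reacting atoms form a ring of five atoms. Every other level here is a single point on those geometries. So we have two questions for the board. How high is this saddle point at each level? And how far apart do those numbers stand?

Unless something else is named, an energy here is an electronic energy at B3LYP-D3(BJ)/def2-SVP in the gas phase and a barrier is counted from the separated molecules. We begin at the geometry's own level, where the calculation has a barrier that comes to 9.1 kcal/mol in electronic energy above the separated molecules at B3LYP-D3(BJ)/def2-SVP in the gas phase. The next single point brings a barrier that comes to 12.8 kcal/mol in electronic energy above the separated molecules at ωB97M-V/def2-TZVP//B3LYP-D3(BJ)/def2-SVP in the gas phase. The remaining one brings a barrier that comes to 12.2 kcal/mol in electronic energy above the separated molecules at ωB97X-D/def2-SVP//B3LYP-D3(BJ)/def2-SVP in the gas phase.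

Now the two sides of the step, level by level in the same order. We start from a -58.8 kcal/mol reaction energy in electronic energy between the separate, relaxed molecules of the two sides at B3LYP-D3(BJ)/def2-SVP in the gas phase. Beside it we write a -64.7 kcal/mol reaction energy in electronic energy between the separate, relaxed molecules of the two sides at ωB97M-V/def2-TZVP//B3LYP-D3(BJ)/def2-SVP in the gas phase. The last entry in this column is a -67.7 kcal/mol reaction energy in electronic energy between the separate, relaxed molecules of the two sides at ωB97X-D/def2-SVP//B3LYP-D3(BJ)/def2-SVP in the gas phase.

Back to the saddle point, and to the second question. Set against B3LYP-D3(BJ)/def2-SVP, ωB97M-V/def2-TZVP//B3LYP-D3(BJ)/def2-SVP raises the barrier, counted from the separated molecules, by 3.7 kcal/mol; both barriers are in electronic energy in the gas phase. For the remaining level, set against B3LYP-D3(BJ)/def2-SVP, ωB97X-D/def2-SVP//B3LYP-D3(BJ)/def2-SVP raises the barrier, counted from the separated molecules, by 3.1 kcal/mol; both barriers are in electronic energy in the gas phase.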